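`[H]/N=C\[C:2]12O[N:1]1[C:8](C)=[CH:5]2`

Start with the bonds, class. One bond is lost in this step: C2-N1 breaks. Nothing new forms. Look at the starting material, `[H]/N=C\[C:2]12O[N:1]1[C:8](C)=[CH:5]2`. C2 carries the imine side chain and is joined to the ring oxygen, to N1 and to C5. The oxygen also sits on N1, so C2, N1 and the oxygen close a three-membered ring. N1 goes on to C8, which bears the methyl group, and C8 is joined to C5, which returns to C2; that is a four-membered ring, fused to the small one along C2-N1.

What happens when you take that shared bond away? The two small rings merge into a single five-membered ring, running from C2 through the oxygen, N1, C8 and C5 back to C2. That is the product, `[H]/N=C\[c:2]1o[n:1][c:8](C)[cH:5]1`. The side chain and the methyl group stay where they were.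

The saddle point and the minima on both sides of it were optimised at B3LYP-D3(BJ)/def2-SVP, and every other level is a single point on those geometries.

Now you have two questions. How high is the climb to the saddle point for the loss of C2-N1? And how does that number differ between the levels you can name for it?

You need a convention to begin with: what follows is electronic energy at B3LYP-D3(BJ)/def2-SVP in the gas phase wherever nothing else is named, with each barrier counted from the minimum at the reactant end of the path.

On to the climb itself, with the levels taken one by one: on the geometries optimised at B3LYP-D3(BJ)/def2-SVP, the saddle point's and those of the minima on both sides, the barrier in electronic energy above the minimum at the reactant end of the path in the gas phase comes to 23.6 kcal/mol at B3LYP-D3(BJ)/def2-SVP, 28.0 kcal/mol at M06-2X/def2-TZVP and 26.0 kcal/mol at ωB97M-V/def2-TZVP.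

What about the energy between the two ends of the path? At the geometry's own level you get a reaction energy in electronic energy between the minima at the two ends of the path at B3LYP-D3(BJ)/def2-SVP in the gas phase that comes to -75.2 kcal/mol. The next level in our order yields a reaction energy in electronic energy between the minima at the two ends of the path at M06-2X/def2-TZVP//B3LYP-D3(BJ)/def2-SVP in the gas phase that comes to -69.3 kcal/mol. With the third one you find a reaction energy in electronic energy between the minima at the two ends of the path at ωB97M-V/def2-TZVP//B3LYP-D3(BJ)/def2-SVP in the gas phase that comes to -69.0 kcal/mol.

Now set each single-point level against the level of the geometry, in that same order. For the second level in our list, in electronic energy in the gas phase, the change from B3LYP-D3(BJ)/def2-SVP to M06-2X/def2-TZVP//B3LYP-D3(BJ)/def2-SVP raises the barrier, counted from the minimum at the reactant end of the path, by 4.4 kcal/mol. For the third, in electronic energy in the gas phase, the change from B3LYP-D3(BJ)/def2-SVP to ωB97M-V/def2-TZVP//B3LYP-D3(BJ)/def2-SVP raises the barrier, counted from the minimum at the reactant end of the path, by 2.4 kcal/mol.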